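`C[C:6](=[O:7])[C@@H:8](C(F)(F)F)[SiH:4](C)C>>C/[C:6]([O:7][SiH:4](C)C)=[CH:8]/C(F)(F)F`

`C[C:6](=[O:7])[C@H:8](c1ccoc1)[SiH:4](C)C>>C/[C:6]([O:7][SiH:4](C)C)=[CH:8]/c1ccoc1`

As drawn, from left to right, either reaction is a 1,3-shift of a silyl group from carbon to oxygen.

One swap separates the two structures: the group on C8 is a trifluoromethyl group in the trifluoromethyl member and a 3-furyl group in the 3-furyl member. That furan ring has five atoms, one of them oxygen, and it is bonded to C8 through a ring carbon one atom removed from that oxygen. Everything else is drawn identically, except that the two reactants have opposite spatial arrangements at C8, which does not affect the barriers. Each reactant is a methyl ketone: C6 carries a methyl group, the carbonyl oxygen O7 and a bond to C8. C8 carries one hydrogen, the varied group and the silicon Si4, and Si4 bears two methyl groups and one hydrogen. The bond changes are the same in both members: Si4-O7 forms and Si4-C8 breaks. C6-O7 drops to a single bond and C8-C6 rises to a double bond. Note the position: the varied group sits directly on C8, a reacting atom that loses its bond to silicon and ends up in the new double bond. Each product is a silyl enol ether: O7 carries the dimethylsilyl group, C6 keeps its methyl group, and C8 keeps its hydrogen and the varied group.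

Either member's barrier starts from the reactant at its lowest located minimum; at 1.0 kcal/mol or less a gap counts as too close to call; the kind of energy and the medium stay the same throughout: electronic energy, in the gas phase; no structure is optimised anew for either level: the geometries are those of B3LYP-D3(BJ)/def2-SVP. The trifluoromethyl member comes to a barrier of 32.6 kcal/mol at M06-2X/def2-TZVP, the 3-furyl member to one of 33.1 kcal/mol; with 0.5 kcal/mol between the two, the barriers are too close to call. For the trifluoromethyl member the barrier at ωB97M-V/def2-TZVP is 31.1 kcal/mol, for the 3-furyl member it is 32.3 kcal/mol, a gap of 1.2 kcal/mol with the trifluoromethyl member as the lower. The change from M06-2X/def2-TZVP to ωB97M-V/def2-TZVP moves the trifluoromethyl member's barrier by -1.5 kcal/mol and the 3-furyl member's by -0.8 kcal/mol; with its sign, as the 3-furyl member's barrier less the trifluoromethyl member's, the gap reads +0.5 kcal/mol and then +1.2 kcal/mol: a move of 0.7 kcal/mol. Over 196 counted pairs, made of 185 reactions of this class, the sizes of the moves have these medians: 0.6 kcal/mol for a barrier, 0.2 kcal/mol for a gap; for eight of ten gaps the move is 0.5 kcal/mol or less; of the 126 pairs whose gap is called at M06-2X/def2-TZVP, the order at ωB97M-V/def2-TZVP is the same in 118, the reverse in none and too close to call in 8; this pair is one of those counted. Turning to a further pair of the class, the estimate of the gap at ωB97M-V/def2-TZVP is the gap at M06-2X/def2-TZVP, to within 0.5 kcal/mol in eight cases of ten; the barriers themselves move at least twice as far: 0.6 kcal/mol in the median against 0.2 kcal/mol; how true either level is lies outside these numbers. Worked on this pair: a move of 0.7 kcal/mol, beyond the allowance of 0.5 kcal/mol; at M06-2X/def2-TZVP the two are too close to call; at ωB97M-V/def2-TZVP the trifluoromethyl member has the lower barrier.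

How often such an estimate holds was counted on some computed cases of the class; for further cases it may hold less often.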